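Which groups sit at the reacting atoms? You can read them off the drawing: `C[S@@+:9]([CH2-:6])[CH2:5][CH2:2]c1ccc(Br)cc1>>C[S:9][CH3:6].Brc1ccc([CH:2]=[CH2:5])cc1`. As drawn, from left to right, this step is an alpha',beta elimination of a free sulfonium ylide over five centres, the ylide carbon taking the beta hydrogen, giving an alkene and a sulfide.

Start at the sulfur. S9 carries a formal positive charge and three carbons: a methyl group, the methylene C6 with its formal negative charge, and the methylene C5. The two formal charges stand on bonded atoms, and the molecule as a whole is neutral. What is C5 joined to? To C2, which carries H2, a second hydrogen and a phenyl ring with a bromine para to C2.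

Now, what do you find on the product side? Two neutral molecules. One is dimethyl sulfide: S9 has kept its methyl group and C6, and C6 with the former H2 on it is now a methyl group as well. The other is para-bromostyrene, in which C5 is the methylene end of the alkene and C2 is the alkene carbon on the ring. And which bonds change? H2-C6 is new on the product side, while H2-C2 and C5-S9 are gone. H2 passes from C2 to C6. C2-C5 rises to a double bond.

By reaction energy is meant the difference between the separate, relaxed molecules of the two sides; electronic energies in the gas phase are used throughout; the geometries come from B3LYP-D3(BJ)/def2-SVP and stay the same at both levels. This step's reaction energy is -32.7 kcal/mol at B3LYP-D3(BJ)/def2-SVP and -30.2 kcal/mol at B3LYP-D3(BJ)/def2-TZVP; that is a shift of +2.5 kcal/mol. Among the 50 steps counted for this class, the shift has a median of +2.0 kcal/mol, eight of ten from +0.7 kcal/mol to +2.6 kcal/mol; among those counted, this step lies inside that span. On a further step of the class, its reaction energy at B3LYP-D3(BJ)/def2-SVP plus 2.0 kcal/mol stands for the one at B3LYP-D3(BJ)/def2-TZVP; the margin is 1.3 kcal/mol, as far as that span reaches from the median; the margin tells how well the one level can stand in for the other in this class, not how accurate either is. For this step the rule yields -32.7 kcal/mol plus 2.0 kcal/mol, that is -30.7 kcal/mol; at B3LYP-D3(BJ)/def2-TZVP the calculation gives -30.2 kcal/mol; 0.5 kcal/mol apart, inside the margin.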